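`C/[N+:5]([O-:3])=[CH:6]/c1cccc(C#N)c1.N#CC[C:1]#[CH:9]`

Look at a ring of five atoms, class: O3, N5 and C6 from one molecule, C1 and C9 from the other. You start from `C/[N+:5]([O-:3])=[CH:6]/c1cccc(C#N)c1` and `N#CC[C:1]#[CH:9]`. What can you read off the drawing? In the molecule with the aryl ring, N5 carries a methyl group and a formal positive charge, O3 carries a formal negative charge, and C6 carries the aryl ring with its cyano group. In the other molecule, C1 carries the cyanomethyl group and C9 carries only a hydrogen, with a triple bond joining the two.

Now the fork. O3 and C6 each need a carbon of the triple bond, and you can pair them in two ways. On the substituted carbon at oxygen path, `C/[N+:5]([O-:3])=[CH:6]/c1cccc(C#N)c1.N#CC[C:1]#[CH:9]>>C[N:5]1[O:3][C:1](CC#N)=[CH:9][C@H:6]1c1cccc(C#N)c1`, C6-C9 and O3-C1 form. On the substituted carbon at carbon path, `C/[N+:5]([O-:3])=[CH:6]/c1cccc(C#N)c1.N#CC[C:1]#[CH:9]>>C[N:5]1[O:3][CH:9]=[C:1](CC#N)[C@H:6]1c1cccc(C#N)c1`, C6-C1 and O3-C9 form. Either way a five-membered ring closes and C6-N5 drops to a single bond, while the triple bond between C1 and C9 is left as a double bond in the ring. The cyanomethyl group ends up on the ring carbon bonded to O3 in one product and on the ring carbon bonded to C6 in the other.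

One convention for what comes: the bond orders are of Wiberg's kind, in the IAO basis and the charges are IAO charges, at B3LYP-D3(BJ)/def2-SVP. Three questions stand open. How far have the new bonds come at each transition state? How high is each barrier? And what tells the two transition states apart?

Start with the geometry, where the reacting atoms form a ring of five atoms on both paths. What are the distances across the new bonds? One optimised structure has 2.20 Å for C6-C9 and 2.05 Å for O3-C1 at the transition state of the substituted carbon at oxygen path. Its rival has 2.24 Å for C6-C1 and 2.00 Å for O3-C9 at the transition state of the substituted carbon at carbon path.

Now the energies: the setting, unless another is named: electronic energy, ωB97M-V/def2-TZVP//B3LYP-D3(BJ)/def2-SVP, the gas phase, with a barrier measured from the separated molecules. How high are the two barriers? Set the paths side by side and the barrier in electronic energy above the separated molecules at ωB97M-V/def2-TZVP//B3LYP-D3(BJ)/def2-SVP in the gas phase on the substituted carbon at oxygen path, 12.4 kcal/mol, and that on the substituted carbon at carbon path, 12.6 kcal/mol, are about the same. Put as a gap, the barrier in electronic energy above the separated molecules at ωB97M-V/def2-TZVP//B3LYP-D3(BJ)/def2-SVP in the gas phase of the substituted carbon at carbon path and that of the substituted carbon at oxygen path lie 0.2 kcal/mol apart, which counts as about the same. And the verdict? The substituted carbon at oxygen path and the substituted carbon at carbon path lie too close to name a winner.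

Turn to the transition states themselves. Where do they stand on the way from reactants to product? The transition state is early in both paths. What about the two new bonds of the rival with the substituted carbon at carbon? O3-C9 and C6-C1 are about equally far along at the transition state of the substituted carbon at carbon path.

What do the charges show? Take the carbon of the aryl end: the charge on C6 at the transition state of the substituted carbon at oxygen path, -0.03 e, and that at the transition state of the substituted carbon at carbon path, -0.04 e, are about the same. Then the oxygen: the charge on O3 at the transition state of the substituted carbon at oxygen path, -0.43 e, is more negative than that at the transition state of the substituted carbon at carbon path, -0.40 e. The two carbons of the former triple bond come next. One path shows C9 with a charge of -0.26 e at the transition state of the substituted carbon at oxygen path and C1 with a charge of 0.03 e. The other path shows C1 with a charge of -0.10 e at the transition state of the substituted carbon at carbon path and C9 with a charge of -0.13 e.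

And the products, `CN1OC(CC#N)=C[C@H]1c1cccc(C#N)c1` and `CN1OC=C(CC#N)[C@H]1c1cccc(C#N)c1`? The reaction energy in electronic energy between the separate, relaxed molecules of the two sides at ωB97M-V/def2-TZVP//B3LYP-D3(BJ)/def2-SVP in the gas phase on the substituted carbon at oxygen path, -50.6 kcal/mol, and that on the substituted carbon at carbon path, -50.1 kcal/mol, are about the same. Finally, hold the barriers against the level of the geometries: the barrier in electronic energy above the separated molecules at B3LYP-D3(BJ)/def2-SVP in the gas phase on the substituted carbon at oxygen path, 8.4 kcal/mol, and that on the substituted carbon at carbon path, 8.2 kcal/mol, are about the same.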